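`C[C:7]1=[C:4](c2ccc(C(F)(F)F)cc2)[CH2:1][C:8](=O)[O:9][CH2:2]1>>C[C:7]([C:4](c1ccc(C(F)(F)F)cc1)=[CH2:1])=[CH2:2].O=[C:8]=[O:9]`

`C[C:7]1=[C:4](F)[CH2:1][C:8](=O)[O:9][CH2:2]1>>C[C:7]([C:4](F)=[CH2:1])=[CH2:2].O=[C:8]=[O:9]`

One class holds both reactions shown: taken from left to right as drawn, either one is a retro-hetero-Diels-Alder loss of carbon dioxide from a 3,6-dihydro-2-pyranone to a diene.

The 4-(trifluoromethyl)phenyl member and the fluoro member share the same six-membered ring on the left-hand side and the same bond changes. In each, one molecule stands on the left: a cyclic ester whose ring runs through C1, C8, O9, C2, C7 and C4, with the carbonyl carbon C8 between C1 and O9 and a ring double bond between C4 and C7. Two molecules stand on the right: carbon dioxide, built from C8, O9 and the carbonyl oxygen, and an open-chain diene with C1 and C2 as its methylene ends. Two ring bonds are gone: C1-C8 breaks and C2-O9 breaks. On the right, C1-C4 rises to a double bond, C7-C2 rises to a double bond and O9-C8 rises to a double bond. C4-C7 drops to a single bond, the link between the two double bonds of the diene.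

The one group that is changed sits on C4. In the 4-(trifluoromethyl)phenyl member, C4 carries a benzene ring with a trifluoromethyl group at its para position; in the fluoro member, C4 carries a fluorine atom. Either group stands directly on an atom whose bonds change, on both sides. On the left, C4 is a ring alkene carbon next to the methylene C1; on the right, C4 is an inner carbon of the diene, bonded to C1 and C7.

The level B3LYP-D3(BJ)/def2-SVP and electronic energy are common to the four reaction energies; the same structures, those optimised in the gas phase, are used in both media; for both members the reaction energy is taken between the separate, relaxed molecules of the two sides, right-hand side less left-hand side; lower means further towards the negative; at 1.0 kcal/mol or less apart, two reaction energies are too close to call.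

In the gas phase the reaction energy of the 4-(trifluoromethyl)phenyl member is 4.0 kcal/mol and that of the fluoro member 1.7 kcal/mol; the two differ by 2.3 kcal/mol, with the fluoro member the lower.

The 4-(trifluoromethyl)phenyl member's reaction energy in a conductor-like polarizable continuum model of acetonitrile amounts to 8.5 kcal/mol, the fluoro member's to 5.0 kcal/mol: the fluoro member is lower in reaction energy by 3.5 kcal/mol.

On paper, the fluoro member's reaction forwards and the 4-(trifluoromethyl)phenyl member's backwards add up to an exchange, whose energy is the fluoro member's reaction energy less the 4-(trifluoromethyl)phenyl member's.

The step from the gas phase to the conductor-like model of acetonitrile changes the reaction energy of the 4-(trifluoromethyl)phenyl member by +4.5 kcal/mol and that of the fluoro member by +3.3 kcal/mol: the difference goes from -2.3 kcal/mol to -3.5 kcal/mol, a change of 1.2 kcal/mol.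

From 247 reactions of this class 300 pairs were formed and counted: 0.5 kcal/mol is the median size of a difference's change, 3.2 kcal/mol that of a reaction energy's shift; in eight pairs out of ten the change is 1.0 kcal/mol or less; 215 pairs can be ranked in the gas phase, and in the conductor-like model of acetonitrile the ranking is unchanged in 198, reversed in 1 and lost, as too close, in 16; that count includes this pair.

For one more pair from the class, the difference in the gas phase is kept as the estimate in the conductor-like model of acetonitrile, with 1.0 kcal/mol either way covering eight cases out of ten; of the 215 ranked pairs the ranking survives in 198; one reaction energy alone shifts by 3.2 kcal/mol in the median, at least double the 0.5 kcal/mol of a difference; whether the continuum model is right in itself, these counts do not say.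

This pair's own difference changes by 1.2 kcal/mol between the two settings, outside the rule's 1.0 kcal/mol; and the fluoro member keeps the lower reaction energy from the gas phase to the conductor-like model of acetonitrile.

How often such an estimate holds was counted on some computed cases of the class; for further cases it may hold less often.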